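`CC(=O)OC[N+:2]([B-:3](F)(F)[CH2:1][CH:4]=[CH2:8])=[CH2:7]`

C8-C7 has to form and C1-B3 has to break in `CC(=O)OC[N+:2]([B-:3](F)(F)[CH2:1][CH:4]=[CH2:8])=[CH2:7]>>CC(=O)OC[N:2]([B:3](F)F)[CH2:7][CH2:8][CH:4]=[CH2:1]`. The step drawn here, read from left to right, is a transfer of the allyl group from boron to the imine carbon within the adduct of an allylborane with an imine, over a ring of six, giving an aminoborane.

In the reactant, C1 carries the boron atom B3, and the allyl chain runs from C1 through C4 to C8. N2 holds B3 and a double bond to the methylene carbon C7. N2 bears a formal positive charge and B3 a formal negative charge; the product as drawn has neither. Reading across the arrow, C4-C1 rises to a double bond, while C8-C4 and N2-C7 each drop to a single bond. At the saddle point the reacting atoms C8, C4, C1, B3, N2 and C7 form a ring of six, with the shape of a chair.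

How high is that saddle point? Does one number describe it, or does the answer move with the kind of energy and the level of theory?

A convention comes first: unless the sentence names something else, read every energy as electronic energy at ωB97M-V/def2-TZVP on geometries from B3LYP-D3(BJ)/def2-SVP in the gas phase and every barrier as measured from the reactant at its lowest located minimum. In the calculation, the step has a barrier of 6.5 kcal/mol at ωB97M-V/def2-TZVP//B3LYP-D3(BJ)/def2-SVP in the gas phase, in electronic energy, above the reactant at its lowest located minimum.

Zero-point energy is the next term to enter, and the step then has a barrier of 7.0 kcal/mol at ωB97M-V/def2-TZVP//B3LYP-D3(BJ)/def2-SVP in the gas phase, in electronic energy with zero-point energy, above the reactant at its lowest located minimum. Taken at the level of the geometries, the barrier, counted from the reactant at its lowest located minimum, moves by 0.5 kcal/mol when electronic energy with zero-point energy takes the place of electronic energy at B3LYP-D3(BJ)/def2-SVP in the gas phase: the two values count as about the same.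

Enthalpy is the next kind of energy. The enthalpy of activation is the difference in enthalpy between the saddle point and the reactant, with the electronic energy corrected for zero-point and thermal motion at a chosen temperature. For this saddle point the calculation yields a barrier of 6.1 kcal/mol at ωB97M-V/def2-TZVP//B3LYP-D3(BJ)/def2-SVP in the gas phase, in enthalpy, above the reactant at its lowest located minimum. At the level of the geometries, the barrier, counted from the reactant at its lowest located minimum, moves by 0.4 kcal/mol when enthalpy takes the place of electronic energy at B3LYP-D3(BJ)/def2-SVP in the gas phase: the two values count as about the same.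

Free energy opens with a barrier of 8.1 kcal/mol at ωB97M-V/def2-TZVP//B3LYP-D3(BJ)/def2-SVP in the gas phase, in free energy (harmonic, 1 atm), above the reactant at its lowest located minimum. The matching comparison runs as follows: the barrier, counted from the reactant at its lowest located minimum, rises by 1.6 kcal/mol when free energy (harmonic, 1 atm) takes the place of electronic energy at B3LYP-D3(BJ)/def2-SVP in the gas phase. The treatment of the low modes is the next choice, and it brings a barrier of 7.8 kcal/mol at ωB97M-V/def2-TZVP//B3LYP-D3(BJ)/def2-SVP in the gas phase, in free energy (low modes after Grimme, 1 atm), above the reactant at its lowest located minimum. Here too a comparison stands beside the value: the barrier, counted from the reactant at its lowest located minimum, rises by 1.3 kcal/mol when free energy (low modes after Grimme, 1 atm) takes the place of electronic energy at B3LYP-D3(BJ)/def2-SVP in the gas phase. The standard state is the remaining choice. The harmonic treatment then brings a barrier of 8.1 kcal/mol at ωB97M-V/def2-TZVP//B3LYP-D3(BJ)/def2-SVP in the gas phase, in free energy (harmonic, 1 M), above the reactant at its lowest located minimum, and the treatment of the low modes brings a barrier of 7.8 kcal/mol at ωB97M-V/def2-TZVP//B3LYP-D3(BJ)/def2-SVP in the gas phase, in free energy (low modes after Grimme, 1 M), above the reactant at its lowest located minimum.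

What happens when the geometries stay and the level of theory changes? Level after level on the same structures (the saddle point and the minima on both sides, from B3LYP-D3(BJ)/def2-SVP), the barrier in electronic energy above the reactant at its lowest located minimum in the gas phase reads 3.1 kcal/mol at B3LYP-D3(BJ)/def2-SVP, 4.2 kcal/mol at B3LYP-D3(BJ)/def2-TZVP, 6.2 kcal/mol at ωB97X-D/6-311+G(d,p), 5.1 kcal/mol at ωB97X-D/def2-SVP and 6.5 kcal/mol at ωB97M-V/def2-TZVP. Three of these levels can be compared one at a time with the level of the geometries. In the first comparison, set against B3LYP-D3(BJ)/def2-SVP, B3LYP-D3(BJ)/def2-TZVP//B3LYP-D3(BJ)/def2-SVP raises the barrier, counted from the reactant at its lowest located minimum, by 1.1 kcal/mol; both barriers are in electronic energy in the gas phase. In the second, set against B3LYP-D3(BJ)/def2-SVP, ωB97X-D/def2-SVP//B3LYP-D3(BJ)/def2-SVP raises the barrier, counted from the reactant at its lowest located minimum, by 2.0 kcal/mol; both barriers are in electronic energy in the gas phase. In the third, set against B3LYP-D3(BJ)/def2-SVP, ωB97X-D/6-311+G(d,p)//B3LYP-D3(BJ)/def2-SVP raises the barrier, counted from the reactant at its lowest located minimum, by 3.1 kcal/mol; both barriers are in electronic energy in the gas phase.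

The step ends with a -27.9 kcal/mol reaction energy at ωB97M-V/def2-TZVP//B3LYP-D3(BJ)/def2-SVP in the gas phase, in electronic energy, between the minima at the two ends of the path. The same pair of minima shows a -27.3 kcal/mol reaction energy at B3LYP-D3(BJ)/def2-SVP in the gas phase, in electronic energy, between the minima at the two ends of the path.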